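What sits on the reacting atoms here? Read it off the drawing: `c1ccc([NH2+:3][BH3-:7])cc1.C[N:6]=[CH2:1]>>c1ccc([NH:3][BH2:7])cc1.C[NH:6][CH3:1]`. As drawn, from left to right, this step is a transfer of two hydrogens from an amine borane to an imine.

On the left you have the amine borane. Its N3 carries a phenyl ring, B7 and two hydrogens, one of them H3, and it is drawn with a formal plus charge. Its B7 carries three hydrogens, one of them H7, and it is drawn with a formal minus charge. Beside it stands the imine: N6 carries a methyl group and is doubly bonded to C1, a methylene end. Which bonds must change? H3 passes from N3 to N6: H3-N3 breaks and H3-N6 forms. And H7? It passes from B7 to C1: B7-H7 breaks and H7-C1 forms. C1-N6 drops to a single bond. On the right you find two neutral molecules. In one, N3 keeps one hydrogen and B7 two, and neither atom bears a formal charge. The other is dimethylamine, with the former H3 on N6 and the former H7 on C1, now a methyl group.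

The geometries are those optimised in the gas phase, and a solvent model enters by single-point energies on them; every barrier here is an electronic energy at B3LYP-D3(BJ)/def2-SVP; every barrier is taken from the separated molecules. In the gas phase this step's barrier is 2.3 kcal/mol; in a conductor-like polarizable continuum model of toluene it is 6.0 kcal/mol, and the shift is +3.7 kcal/mol. Taking the 117 counted steps of the class together, the median of the shifts is +5.2 kcal/mol, and +3.7 kcal/mol to +6.1 kcal/mol is the span of eight in ten; this step is one of the counted; it lies at the lower edge of that span. As for a further step of this class, the estimate of the barrier in the conductor-like model of toluene is the value in the gas phase plus 5.2 kcal/mol; that estimate has a margin of 1.5 kcal/mol, the farthest that the span runs from its median; what the margin covers is the shift's spread among the counted steps, not a model's error. Taking this step as the case, 2.3 kcal/mol plus 5.2 kcal/mol is 7.5 kcal/mol, beside 6.0 kcal/mol computed in the conductor-like model of toluene, and that leaves 1.5 kcal/mol, inside the margin; the barrier in the gas phase, left as it is, lies 3.7 kcal/mol from the value computed in the conductor-like model of toluene. On the same geometries the more reliable ωB97M-V/def2-TZVP gives this step a gas-phase barrier of 10.7 kcal/mol.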